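How high is the barrier that keeps the acrylamide on this compound from turning over? Here is the drawing, and no bond forms or breaks in what follows: start and end look the same on paper.

`O=C1NC(=O)C(c2c[nH]c3ccccc23)=C1c1cc(N2CC[C@H:5]([N:7]([C:2]([CH:3]=[CH2:1])=[O:6])[CH3:4])C2)ccc1C(F)(F)F`

OrbMol v2 (a neural network potential) produced both geometries and energies.

A maleimide carries an indole on one alkene carbon and an aryl ring on the other. That aryl ring bears a trifluoromethyl group and a pyrrolidine, attached through the pyrrolidine nitrogen. The ring carbon C5 holds N7, and N7 also holds the methyl carbon C4 and the carbonyl carbon C2. On C2 sit O6 and the vinyl group, which begins at C3 and ends at C1.

The motion is a turn around the carbon-nitrogen bond of a tertiary amide.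

On one end of that bond stand C5 and C4, on the other O6 and C3, and the line drawing leaves their arrangement in space open. Which of C5 and C4 faces O6 at each end of the motion? Does the bond C2-N7 stretch on the way? Does N7 keep its three bonds in one plane? Does the vinyl group stay still while the amide turns? Where does the final form lie against the start?

Take the groups on N7 first. C5 and C4 trade places: C5 is on the side of O6 in the form it leaves, C4 in the form it reaches. At the saddle point the torsion angle O6-C2-N7-C4 comes to 69°; it is about 170° in the form it leaves and about 5° in the form it reaches. The torsion O6-C2-N7-C5 is about 0° in the form it leaves, -59° at the transition state and about -135° in the form it reaches. At the transition state both groups on N7 lean toward O6, one on each face of the carbonyl plane.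

Now the bonds at the centre of the motion. C2-N7 moves from 1.36 Å through 1.44 Å in the transition state to 1.39 Å. In the form it leaves C2-O6 is 1.23 Å, at the saddle point 1.21 Å, in the form it reaches 1.22 Å. The total of the bond angles around N7 is 359° in the form it leaves, about 335° in the transition structure and 349° in the form it reaches.

Then the vinyl side of the carbonyl. A turn about C3-C2 comes with the motion. The tilt about C3-C2, counted from flat, is about 30° in the form it leaves, about 5° at the saddle point and about 25° in the form it reaches. C2-C3 goes from 1.50 Å in the form it leaves to 1.49 Å at the saddle and to 1.49 Å in the form it reaches.

That leaves the energies.

Barriers count from the starting minimum, in gas-phase electronic energy, if nothing else is said.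

The turn costs a 13.3 kcal/mol barrier in electronic energy.

One starting conformer lies behind the barrier.

From the final form, the step takes 8.0 kcal/mol in electronic energy for the reverse step. Counted from the start, the final form is 5.3 kcal/mol higher in electronic energy.

The potential was built to copy ωB97M-V/def2-TZVPD.

With thermal terms added, the step carries 13.2 kcal/mol as the free energy of activation at 298 K (Grimme's treatment of low modes). In free energy at 298 K the end lies at 5.7 kcal/mol against the start.

Just one of the two paths over the top was followed.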